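The bonds to be made and broken are read from the reaction as drawn: `Cl[C:2]#[N+:3][O-:7].C1C[C:6](=[O:1])C1>>Cl[C:2]1=[N:3][O:7][C:6]2(CCC2)[O:1]1`. The step drawn here, read from left to right, is a 1,3-dipolar cycloaddition of a nitrile oxide to a carbonyl group. Two bonds have to be made, C2-O1 and O7-C6, and the drawing shows two multiple bonds giving up one bond each, C2-N3 and O1-C6, while every atom pair bonded on the left stays bonded on the right. The nitrile oxide `Cl[C:2]#[N+:3][O-:7]` is an open chain: chlorine sits on C2, C2 is triply bonded to N3, and N3 carries O7 by a single bond. Its formal charges are plus on N3 and minus on O7. The other partner, `C1C[C:6](=[O:1])C1`, is cyclobutanone, a four-membered carbon ring in which C6 is bonded to two ring methylene groups and doubly bonded to O1. Neither C2 nor C6 bears a hydrogen. The carbon end of the nitrile oxide bonds to the carbonyl oxygen, as C2-O1, and the oxygen end bonds to the carbonyl carbon, as O7-C6. C2-N3 drops to a double bond, and O1-C6 drops to a single bond. O7-N3 is drawn as a single bond on both sides of the arrow. The product `Cl[C:2]1=[N:3][O:7][C:6]2(CCC2)[O:1]1` is a single neutral molecule with a new five-membered ring of C2, N3, O7, C6 and O1. In it, C2 bears chlorine and O1, and C6 bears both ring oxygens and is the spiro atom shared with the four-membered ring. Geometries from B3LYP-D3(BJ)/def2-SVP; on them electronic energies in the gas phase, barriers from the separated molecules. This step's barrier reads 8.4 kcal/mol at B3LYP-D3(BJ)/def2-SVP and 10.9 kcal/mol at B3LYP-D3(BJ)/def2-TZVP, a move by +2.5 kcal/mol. That move has a median of +2.7 kcal/mol in its class (47 steps computed alike) and runs from +1.5 kcal/mol to +3.6 kcal/mol in eight of ten: this step lies inside that span. For a next step of this class computed alike: add the class's median to the barrier at B3LYP-D3(BJ)/def2-SVP and allow for 1.2 kcal/mol: in eight of ten or more of these steps the sum lay that near the barrier at B3LYP-D3(BJ)/def2-TZVP. On this step itself 8.4 kcal/mol with the median added gives 11.1 kcal/mol, 0.2 kcal/mol from the 10.9 kcal/mol at B3LYP-D3(BJ)/def2-TZVP: within that allowance; taken as it is, the barrier at B3LYP-D3(BJ)/def2-SVP misses that at B3LYP-D3(BJ)/def2-TZVP by 2.5 kcal/mol; this step is one of the 47 steps counted.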